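Bonds to make, from `c1ccc([N-:4][N+:3]#[CH:5])cc1` and `c1ccc([C:6]#[CH:7])nc1`: C5 has to bond to an alkyne carbon, N4 has to bond to the other alkyne carbon, and as drawn nothing breaks. I read the atoms one at a time. In the molecule with the phenyl ring, C5 carries one hydrogen and a triple bond to N3. N3 is joined to N4, and N4 holds the phenyl ring. N3 bears the formal plus charge and N4 the formal minus charge. In the alkyne, C6 holds the pyridine ring and C7 holds the hydrogen.

That gives me a fork. I can join the ends one way: C5-C6 forms, N4-C7 forms, and the product is `c1ccc(-[n:4]2[cH:7][c:6](-c3ccccn3)[cH:5][n:3]2)cc1`. This is the substituted carbon at carbon path. Or I can join them the other way: C5-C7 forms, N4-C6 forms, and the product is `c1ccc(-[n:4]2[n:3][cH:5][cH:7][c:6]2-c2ccccn2)cc1`. This is the substituted carbon at nitrogen path. Either way a five-membered ring with two neighbouring nitrogens closes. On one path the carbon with the pyridine ring is bonded to two ring carbons. On the other it is bonded to N4 and C7.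

Two things are open. How far has each new bond come at the transition state? And what barrier does each path have?

I will track bonds and atoms by computed bond order and charge. The bond orders are of Wiberg's kind, in the IAO basis and the charges are IAO charges, at B3LYP-D3(BJ)/def2-SVP. I take the substituted carbon at carbon path now. C5-C6 has made 17% of its change in bond order at the transition state of the substituted carbon at carbon path, and N4-C7 has made 13% of its change in bond order. Does one of the two new bonds stand out here? At the transition state of the substituted carbon at carbon path, C5-C6 and N4-C7 are about equally far along. Next I go to the substituted carbon at nitrogen path. C5-C7 has made 19% of its change in bond order at the transition state of the substituted carbon at nitrogen path, and N4-C6 has made 9% of its change in bond order. Where on each path does the saddle point stand? The transition state is early in both paths.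

Now I need energies. Here the level is ωB97M-V/def2-TZVP//B3LYP-D3(BJ)/def2-SVP in the gas phase, energies are told in electronic energy and a barrier is measured from the separated molecules, save where something else is named. Both paths have a barrier: the barrier in electronic energy above the separated molecules at ωB97M-V/def2-TZVP//B3LYP-D3(BJ)/def2-SVP in the gas phase on the substituted carbon at carbon path, 6.1 kcal/mol, and that on the substituted carbon at nitrogen path, 6.0 kcal/mol, are about the same. I write down the gap next: the barrier in electronic energy above the separated molecules at ωB97M-V/def2-TZVP//B3LYP-D3(BJ)/def2-SVP in the gas phase of the substituted carbon at nitrogen path and that of the substituted carbon at carbon path lie 0.1 kcal/mol apart, which counts as about the same. What verdict can I put down? The substituted carbon at nitrogen path and the substituted carbon at carbon path lie too close to name a winner.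

What sets the two transition states apart? I look at the atoms one by one. I begin with C5, the carbon of the three-atom chain. The charge on C5 at the transition state of the substituted carbon at nitrogen path, -0.12 e, is more negative than that at the transition state of the substituted carbon at carbon path, -0.09 e. Then I turn to N4. The charge on N4 at the transition state of the substituted carbon at carbon path, -0.21 e, and that at the transition state of the substituted carbon at nitrogen path, -0.19 e, are about the same. On the alkyne carbons of the substituted carbon at carbon path I find -0.07 e on C6 at the transition state of the substituted carbon at carbon path and -0.19 e on C7. On the alkyne carbons of the substituted carbon at nitrogen path I find -0.21 e on C7 at the transition state of the substituted carbon at nitrogen path and -0.03 e on C6.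

What about the two products? The reaction energy in electronic energy between the separate, relaxed molecules of the two sides at ωB97M-V/def2-TZVP//B3LYP-D3(BJ)/def2-SVP in the gas phase on the substituted carbon at carbon path, -113.9 kcal/mol, is lower than that on the substituted carbon at nitrogen path, -111.0 kcal/mol. A further pair of barriers stands beside the ones I noted. The barrier in electronic energy above the separated molecules at B3LYP-D3(BJ)/def2-SVP in the gas phase on the substituted carbon at nitrogen path, 0.9 kcal/mol, is lower than that on the substituted carbon at carbon path, 2.7 kcal/mol.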